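On seeing the two structures, the forecaster thought of a ketene and an aldehyde closing to a four-membered lactone ring. I fix the names before I go on. Partner A is `O=[C:2]=[CH:9]Br`, which bears C2 and C9, and partner B is `COCC[CH:1]=[O:6]`, which bears C1 and O6. Now I read the drawing. C9 carries the bromine. C1 carries the methoxyethyl chain. C9-C1 and C2-O6 are the two bonds that form. C9-C2 drops to a single bond. C1-O6 drops to a single bond. The ring of the product holds C1, C9, C2 and O6. That much I can commit to from the structures alone.

Next comes the forecaster's chain of thought, step by step. The forecaster reasoned that O6 would act as the nucleophilic end and attack C2. It expected C2 to be the electrophilic site because of the ketene oxygen on it and the bromine on its neighbour. The forecaster pictured the electron flow starting from the oxygen lone pair. It reasoned that C9 would close onto C1 only after C1 had become electrophilic. The forecaster inferred a short C2-O6 contact and a long C9-C1 contact at the transition state.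

Then the height of the climb. The forecaster thought that the bromine would make the ketene more electrophilic and ease the reaction. It assumed that the methoxyethyl chain would do little. The forecaster reasoned that bending both molecules out of planarity would cost energy with no catalyst present. It expected the building of a four-membered ring to add to that cost. The last question was the look of the transition state. The forecaster judged that one developed bond and one barely started bond would make it central overall.

Now I turn to the calculation. The path runs in one stage, and its saddle point has a single imaginary frequency of 395i cm-1. I take the finished ring as my ruler. Its geometry has a C2-O6 distance of 1.37 Å at the product end of the path and a C9-C1 distance of 1.54 Å. I go to the saddle point and measure the carbon-oxygen contact. The optimised structure has a C2-O6 distance of 1.74 Å at the transition state. The forecast of 1.80 Å for C2-O6 came out 0.06 Å too long, which counts as a hit. I measure the carbon-carbon contact next. Here the computed geometry has a C9-C1 distance of 2.34 Å. The forecast of 2.35 Å for C9-C1 came out 0.01 Å too long, which counts as a hit. I look at the motion across the saddle. C2-O6 makes up 75% of the stretching of the two forming bonds in the imaginary mode, and C9-C1 makes up 25% of the stretching of the two forming bonds in the imaginary mode.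

Distances give me no measure of progress by themselves, so I want bond orders. By bond order is meant the Wiberg bond order in the IAO basis, by charge the IAO charge, at B3LYP-D3(BJ)/def2-SVP. The forming bonds appear as C9-C1 with a bond order of 0.29 at the transition state and C2-O6 with a bond order of 0.47. On the other side of the ledger stand C9-C2 with a bond order of 1.37 and C1-O6 with a bond order of 1.43. I convert these into progress. C9-C1 has made 29% of its change in bond order, and C2-O6 has made 45% of its change in bond order. On average the two forming bonds stand at 37% of their change in bond order, with a synchronicity of 0.79 at the transition state. The blind forecast that the transition state would be central does not hold: this is an early transition state.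

Energy remains, and I settle the convention first. The level is M06-2X/def2-TZVP//B3LYP-D3(BJ)/def2-SVP in the gas phase and the energies are given in electronic energy with zero-point energy, unless something else is named; a barrier is counted from the complex of the two partners. I begin with the two ends of the path. The calculation puts between them a -27.0 kcal/mol reaction energy in electronic energy with zero-point energy between the minima at the two ends of the path at M06-2X/def2-TZVP//B3LYP-D3(BJ)/def2-SVP in the gas phase. I split the cost at the saddle point into its parts. The electronic distortion energy of partner B at B3LYP-D3(BJ)/def2-SVP in the gas phase, 5.7 kcal/mol, is smaller than that of partner A, 19.0 kcal/mol. Against that stands an electronic interaction energy of -14.0 kcal/mol between the two distorted partners at the transition state at B3LYP-D3(BJ)/def2-SVP in the gas phase. I check the medium once. Going from the gas phase to the SMD (solvation model based on density) continuum model of acetonitrile at B3LYP-D3(BJ)/def2-SVP, in electronic energy, lowers the barrier, counted from the separated molecules, by 1.5 kcal/mol. Now the climb itself. On the geometries optimised at B3LYP-D3(BJ)/def2-SVP, the saddle point's and those of the minima on both sides, the barrier in electronic energy with zero-point energy above the complex of the two partners in the gas phase comes to 20.6 kcal/mol at B3LYP-D3(BJ)/def2-SVP, 20.3 kcal/mol at B3LYP/6-31G(d), 17.9 kcal/mol at PBE0-D3(BJ)/def2-SVP, 17.9 kcal/mol at PBE0-D3(BJ)/def2-TZVP and 24.4 kcal/mol at M06-2X/def2-TZVP. The blind forecast of 27.0 kcal/mol for the barrier in electronic energy with zero-point energy above the complex of the two partners at M06-2X/def2-TZVP//B3LYP-D3(BJ)/def2-SVP in the gas phase came out 2.6 kcal/mol too high.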